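Here is the substrate: `[H]/N=[CH:3]\[C@@H:6](C)[CH:9]=O`. C6 is the busy carbon. It bears a methyl group and a hydrogen, and it is joined to two unsaturated neighbours. On one side sits C9, an aldehyde carbon that holds the oxygen and H9. On the other side sits C3, an imine carbon with a double bond to nitrogen, and that nitrogen carries a hydrogen of its own. With four different groups on it, C6 is a stereocentre. The step as drawn is `[H]/N=[CH:3]\[C@@H:6](C)[CH:9]=O>>C[CH:6]=[C:9]=O.N=[CH2:3]`.

Read from left to right, the drawing shows one molecule becoming two, `C[CH:6]=[C:9]=O` and `[CH2:3]=N`. C3-H9 forms, C9-H9 breaks and C6-C3 breaks, so H9 leaves C9 and lands on C3. C6-C9 rises to a double bond. C9 keeps its oxygen and C3 keeps its nitrogen. One bond forms and two break, all in the same step. The reacting atoms C3, C6, C9 and H9 form a ring of four atoms at the transition state.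

From the structures alone, the forecaster reasoned that this four-atom arrangement would force poor orbital overlap and bent partial bonds. It expected the shift to be costly, with a strong formyl carbon-hydrogen bond to break and an imine pi bond to disrupt. The forecaster thought the methyl group on C6 would help only a little. The forecaster judged that the driving force would be weak and that the step would be uphill. That should push the transition state toward the product side, and the forecaster concluded that it would be late. The forecaster expected C9-H9 to change before C3-H9, since that bond would have to stretch before H9 could reach C3. The forecaster pictured a hydrogen-transfer phase and then a carbon-carbon dissociation phase, two stages through a single transition state.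

Now to the calculation. Energies are given in electronic energy at B3LYP-D3(BJ)/def2-SVP in the gas phase, unless something else is named, and a barrier is counted from the minimum at the reactant end of the path. Charges are IAO charges and bond orders are Wiberg bond orders in the IAO basis.

Where does H9 stand on the climb, and what does the link between C6 and C3 look like? At 24% of the stretch of the path in which the bonds change the electronic energy at B3LYP-D3(BJ)/def2-SVP in the gas phase is 46.1 kcal/mol above the minimum at the reactant end of the path, with C3-H9 at 2.46 Å (bond order 0.00), C9-H9 at 1.13 Å (0.89), C6-C3 at 2.10 Å (0.65).

Next comes the saddle point, the top of the climb. Where along the path does it stand? The transition state comes at 70% of the stretch of the path in which the bonds change. How far has each bond come there? At the transition state, C3-H9 is less advanced than C6-C3, and C6-C3 is further along than C9-H9 at the transition state. Regarding its place on the path, the blind forecast that the transition state would be late does not hold: judged by how far the bond changes have come, the transition state is central.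

How high is this saddle? The climb comes out as a 72.7 kcal/mol barrier in electronic energy above the minimum at the reactant end of the path at B3LYP-D3(BJ)/def2-SVP in the gas phase. Next to that number stands an 80.3 kcal/mol barrier in electronic energy above the minimum at the reactant end of the path at ωB97M-V/def2-TZVP//B3LYP-D3(BJ)/def2-SVP in the gas phase. The blind forecast of 70.0 kcal/mol for the barrier in electronic energy above the minimum at the reactant end of the path at B3LYP-D3(BJ)/def2-SVP in the gas phase was 2.7 kcal/mol too low.

What does the migrating hydrogen look like just past the saddle, between its old carbon and its new one? At 75% of the stretch of the path in which the bonds change the electronic energy at B3LYP-D3(BJ)/def2-SVP in the gas phase is 69.7 kcal/mol above the minimum at the reactant end of the path, with C3-H9 at 1.34 Å (bond order 0.49), C9-H9 at 1.34 Å (0.39), C6-C3 at 2.48 Å (0.16).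

Which of the bonds moves in what sequence? Along the path C6-C3 changes before C9-H9, and along the path C6-C3 changes before C3-H9. The forecast that hydrogen transfer would come before carbon-carbon dissociation does not hold. The blind forecast that C9-H9 would change before C3-H9 along the path stays open: the calculation does not settle it. Turning to the shape of the path as a whole: the forecast that the path would run in two stages does not hold: the path runs in one stage.

Beyond the saddle, the things to look at are H9 on C3 and what remains between C6 and C3. At 98% of the stretch of the path in which the bonds change the electronic energy at B3LYP-D3(BJ)/def2-SVP in the gas phase is 45.4 kcal/mol above the minimum at the reactant end of the path, with C3-H9 at 1.10 Å (bond order 0.88), C9-H9 at 1.84 Å (0.05), C6-C3 at 2.62 Å (0.04). At 98% of that stretch the path is not yet at its end: the energy there lies 23.1 kcal/mol above the minimum at the product end of the path. The whole step carries a reaction energy in electronic energy between the minima at the two ends of the path at B3LYP-D3(BJ)/def2-SVP in the gas phase that comes to 22.3 kcal/mol.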